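The forecaster had the drawn structures, the bonds that change, the level and the medium. Every number of the calculation stayed hidden from it. The step as drawn is `CC[C:9]#[N+:1][N-:5]C.c1ccc([C:3]#[CH:2])nc1>>CC[c:9]1[n:1][n:5](C)[c:3](-c2ccccn2)[cH:2]1`.

As drawn, from left to right, this step is a 1,3-dipolar cycloaddition of a nitrile imine to an alkyne.

Partner A is `CC[C:9]#[N+:1][N-:5]C`, which bears N1, N5 and C9, and partner B is `[CH:2]#[C:3]c1ccccn1`, which bears C2 and C3. C9 carries an ethyl group and N5 carries a methyl group. C3 bears the pyridine ring, and C2 bears a hydrogen. Two bonds form, C9-C2 and N5-C3. The product has a five-membered ring.

How high should the climb be? The forecaster reasoned that the pyridine ring would conjugate with the alkyne and lower its empty orbital. It expected the alkyl groups on partner A to raise the filled orbital of that partner, so the pairing should be favourable and the barrier low.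

Where on the path should the saddle point stand? The forecaster judged the nitrile imine to be an unstable dipole, so the transition state should come before much bond formation. It expected an early transition state.

What should the two forming bonds measure there? The forecaster pictured C9 attacking C2 through the stronger orbital overlap. It reasoned that N5 should close onto C3 with the smaller coefficient at the nitrogen end and against the pyridine ring on C3. It guessed a separate length for each contact.

Now the calculation, and the energy of the step. Unless something else is named, an energy here is an electronic energy at PBE0-D3(BJ)/def2-TZVP on geometries from B3LYP-D3(BJ)/def2-SVP in the gas phase and a barrier is counted from the separated molecules. Comparing the two sides of the drawn step, the calculation arrives at a -118.4 kcal/mol reaction energy at PBE0-D3(BJ)/def2-TZVP//B3LYP-D3(BJ)/def2-SVP in the gas phase, in electronic energy, between the separate, relaxed molecules of the two sides. The climb to the saddle point comes out as a 2.5 kcal/mol barrier at PBE0-D3(BJ)/def2-TZVP//B3LYP-D3(BJ)/def2-SVP in the gas phase, in electronic energy, above the separated molecules. The blind forecast of 10.5 kcal/mol for the barrier in electronic energy above the separated molecules at PBE0-D3(BJ)/def2-TZVP//B3LYP-D3(BJ)/def2-SVP in the gas phase was 8.0 kcal/mol too high.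

What does the structure at the top of the climb look like? It has a single imaginary frequency of 309i cm-1. In the optimised geometry the carbon-carbon contact shows a C9-C2 distance of 2.29 Å at the transition state. The forecast of 2.20 Å for C9-C2 was 0.09 Å too short, which counts as a hit. The nitrogen-carbon contact shows an N5-C3 distance of 2.61 Å. The forecast of 2.45 Å for N5-C3 was 0.16 Å too short. For scale, the path ends with a C9-C2 distance of 1.41 Å at the product end of the path and an N5-C3 distance of 1.37 Å.

What does it cost to bring the partners into that geometry? The electronic distortion energy of partner A at B3LYP-D3(BJ)/def2-SVP in the gas phase, 7.7 kcal/mol, is larger than that of partner B, 3.9 kcal/mol. Next comes an electronic interaction energy of -10.9 kcal/mol between the two distorted partners at the transition state at B3LYP-D3(BJ)/def2-SVP in the gas phase.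

Which pairing of frontier orbitals stands closer in energy? The calculated orbitals include the HOMO of partner A at -5.7 eV at B3LYP-D3(BJ)/def2-SVP and the LUMO of partner B at -1.5 eV at B3LYP-D3(BJ)/def2-SVP. The gap from the HOMO of partner A to the LUMO of partner B at B3LYP-D3(BJ)/def2-SVP, 4.2 eV, is smaller than the gap from the HOMO of partner B to the LUMO of partner A at B3LYP-D3(BJ)/def2-SVP, 6.7 eV.

One question remains, the place of the saddle point on the path. By bond order is meant the Wiberg bond order in the IAO basis, by charge the IAO charge, at B3LYP-D3(BJ)/def2-SVP. How far have the forming bonds come at that point? The calculation assigns a C9-C2 bond order of 0.23 at the transition state and an N5-C3 bond order of 0.13. Inside the two partners it has a C9-N1 bond order of 2.09 and a C2-C3 bond order of 2.61. Along the path the bonds change in one stage. On average the two forming bonds stand at 13% of their change in bond order at the transition state. The blind forecast that the transition state would be early holds: the saddle point is early. PBE0-D3(BJ)/def2-TZVP puts this step's reaction energy too low: on the same geometries ωB97M-V/def2-TZVP gives -115.8 kcal/mol.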